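`CC(C)/[N:7]=[C:4](\C)[CH-:2][N+:3]#[C:9]C`

Take the left-hand structure with me and walk along the chain. N7 carries an isopropyl group and is double-bonded to C4. C4 carries a methyl group and is bonded to C2, which has one hydrogen and the formal negative charge. C2 is bonded to N3, which has the formal positive charge. N3 is triple-bonded to C9, and C9 carries the other methyl group.

Now put both sides next to each other: `CC(C)/[N:7]=[C:4](\C)[CH-:2][N+:3]#[C:9]C>>CC(C)[n:7]1[c:9](C)[n:3][cH:2][c:4]1C`. What changes? The new bond is C9-N7, and it joins the two ends of the chain. The product has a five-membered ring with two nitrogens in it, and it has no formal charges. Read the rest of the drawing: C4-N7 drops to a single bond and C2-C4 rises to a double bond. C9-N3 is triple on the left and double on the right.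

As drawn, from left to right, this step is a ring closure of a C-imidoyl nitrile ylide to an imidazole.

So you have a step and its structures. How high is its barrier? From where do you count it? And what happens to the number when you change the method of calculation?

We need a convention for the first answer: the level is ωB97M-V/def2-TZVP//B3LYP-D3(BJ)/def2-SVP in the gas phase and the energies are given in electronic energy, unless something else is named; a barrier is counted from the reactant at its lowest located minimum. How high, then? The calculation finds a barrier of 0.8 kcal/mol in electronic energy above the reactant at its lowest located minimum at ωB97M-V/def2-TZVP//B3LYP-D3(BJ)/def2-SVP in the gas phase.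

Now the starting point of the count. Where else can you put your zero? Take the end of the path itself as your reference, and you get a barrier of 0.8 kcal/mol in electronic energy above the minimum at the reactant end of the path at ωB97M-V/def2-TZVP//B3LYP-D3(BJ)/def2-SVP in the gas phase.

Next, the method. What do you see if you leave the geometries alone and recompute the energies on them? Keeping the structures of the saddle point and of the minima on both sides as B3LYP-D3(BJ)/def2-SVP gave them, the barrier in electronic energy above the reactant at its lowest located minimum in the gas phase is 1.4 kcal/mol at B3LYP-D3(BJ)/def2-SVP, 2.1 kcal/mol at PBE0-D3(BJ)/def2-TZVP, 1.6 kcal/mol at ωB97X-D/def2-TZVP and 0.8 kcal/mol at ωB97M-V/def2-TZVP.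

How do you compare those values? You hold each one against the method that made the geometries. Set against B3LYP-D3(BJ)/def2-SVP, PBE0-D3(BJ)/def2-TZVP//B3LYP-D3(BJ)/def2-SVP moves the barrier, counted from the reactant at its lowest located minimum, by 0.7 kcal/mol, which counts as about the same, both in electronic energy in the gas phase. And the other comparison? Set against B3LYP-D3(BJ)/def2-SVP, ωB97X-D/def2-TZVP//B3LYP-D3(BJ)/def2-SVP moves the barrier, counted from the reactant at its lowest located minimum, by 0.2 kcal/mol, which counts as about the same, both in electronic energy in the gas phase.

Where does the step lead? The step carries a -65.8 kcal/mol reaction energy in electronic energy between the minima at the two ends of the path at ωB97M-V/def2-TZVP//B3LYP-D3(BJ)/def2-SVP in the gas phase. It also carries a -59.9 kcal/mol reaction energy in electronic energy between the minima at the two ends of the path at B3LYP-D3(BJ)/def2-SVP in the gas phase.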